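The fluoro member: `C[C:2]1=[C:1](F)[CH2:3][C:6](=O)[O:9][CH2:8]1>>C[C:2]([C:1](F)=[CH2:3])=[CH2:8].O=[C:6]=[O:9]`. The 4-(trifluoromethyl)phenyl member: `C[C:2]1=[C:1](c2ccc(C(F)(F)F)cc2)[CH2:3][C:6](=O)[O:9][CH2:8]1>>C[C:2]([C:1](c1ccc(C(F)(F)F)cc1)=[CH2:3])=[CH2:8].O=[C:6]=[O:9]`. Each of the two reactions drawn here, read from left to right, is a retro-hetero-Diels-Alder loss of carbon dioxide from a 3,6-dihydro-2-pyranone to a diene.

What stays the same in both reactions is a six-membered ring that holds one oxygen atom, a cyclic ester group and a carbon-carbon double bond. Going round the ring from that double bond, the atoms run C2, C1, C3, C6, O9, C8, and C8 is bonded back to C2. C6 is the carbonyl carbon of the ester, O9 is the ring oxygen, C3 and C8 are methylene carbons, and C2 carries a methyl group. Two ring bonds break: C3-C6 and C8-O9. As drawn, no new bond forms between atoms that were apart. The other ring bonds change their drawn order: C1-C2 drops to a single bond, while C3-C1, C2-C8 and O9-C6 each rise to a double bond.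

The one group that is changed stands on C1. In the fluoro member it is a fluorine atom. In the 4-(trifluoromethyl)phenyl member it is a benzene ring attached through one ring carbon, with a trifluoromethyl group on the ring carbon across from that point. C1 keeps the same three neighbours, and its bond to the group stays intact. C1 is one of the atoms whose drawn bonds change, and it stands next to C3, the atom that loses its bond to C6.

The products are carbon dioxide, made up of C6, O9 and the carbonyl oxygen, and an open-chain diene with methylene ends at C3 and C8, the methyl group on C2 and the changed group on C1.

No structure is optimised anew for either level: the geometries are those of B3LYP-D3(BJ)/def2-SVP; at 1.0 kcal/mol or less a gap counts as too close to call; the kind of energy and the medium stay the same throughout: electronic energy, in the gas phase; the two barriers have one kind of zero: the reactant at its lowest located minimum. At B3LYP-D3(BJ)/def2-SVP the barrier is 38.5 kcal/mol for the fluoro member and 38.7 kcal/mol for the 4-(trifluoromethyl)phenyl member; at 0.2 kcal/mol apart the two are too close to call. The fluoro member comes to a barrier of 43.4 kcal/mol at ωB97M-V/def2-TZVP, the 4-(trifluoromethyl)phenyl member to one of 44.8 kcal/mol: the fluoro member has the lower one, by 1.4 kcal/mol. The change from B3LYP-D3(BJ)/def2-SVP to ωB97M-V/def2-TZVP moves the fluoro member's barrier by +4.9 kcal/mol and the 4-(trifluoromethyl)phenyl member's by +6.1 kcal/mol; the gap between the two, counted as the 4-(trifluoromethyl)phenyl member's barrier less the fluoro member's, changes from +0.2 kcal/mol to +1.4 kcal/mol, by 1.2 kcal/mol. Taking the counted pairs of the class together, 387 pairs of 306 reactions, the median size of a barrier's move is 5.7 kcal/mol, that of a gap's move 0.6 kcal/mol; 1.3 kcal/mol or less holds for eight of ten gaps; where the gap is called at B3LYP-D3(BJ)/def2-SVP, in 267 pairs, the order holds at ωB97M-V/def2-TZVP in 226, turns in none and is too close to call in 41; the count holds this pair too. Turning to a further pair of the class, the estimate of the gap at ωB97M-V/def2-TZVP is the gap at B3LYP-D3(BJ)/def2-SVP, to within 1.3 kcal/mol in eight cases of ten; the barriers themselves move at least twice as far: 5.7 kcal/mol in the median against 0.6 kcal/mol; the 1.3 kcal/mol comes from the spread of the gaps' moves and holds nothing of the error of either level. Here the gap moves by 1.2 kcal/mol and so lies within the 1.3 kcal/mol that eight of ten keep; and an order that cannot be called at B3LYP-D3(BJ)/def2-SVP is called at ωB97M-V/def2-TZVP: the lower barrier is the fluoro member's.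

How often such an estimate holds was counted on some computed cases of the class; for further cases it may hold less often.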